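`C/[CH:8]=[C:5](\O)C[NH:7][C:4]#N>>C[CH:8]([C:4]#N)[C:5]1(O)C[NH:7]1` is the first reaction, and `CC(=O)[N:9]1C[CH2:1]1>>CC(=O)[NH+:9]1C[CH-:1]1` is the second reaction. Each starts from one molecule that holds a nitrogen atom, and I go through both drawings with a pencil.

Start with the first reaction. What goes in is `C/[CH:8]=[C:5](\O)C[NH:7][C:4]#N`. Reading along the chain, a methyl group sits on C8, C8 is double-bonded to C5, and C5 carries a hydroxyl group. This end of the molecule is an enol. C5 also carries a methylene group, the methylene group leads to N7, and N7 bears one hydrogen and the cyano group whose carbon is C4. The nitrogen end is a cyanamide. What comes out is `C[CH:8]([C:4]#N)[C:5]1(O)C[NH:7]1`. The cyano group has left nitrogen and now sits on C8, next to the methyl group. N7 has found a new partner in C5. In bond terms: C8-C4 forms, N7-C5 forms, N7-C4 breaks, and C5-C8 drops to a single bond. Two bonds form and one breaks. The hydroxyl group, the methyl group, the methylene group and the triple bond of the cyano group are drawn the same on both sides. New at the end is a ring: C5, the methylene carbon and N7 are now joined all round. It is a three-membered ring, an aziridine, with the hydroxyl group on one of its carbons. Gone at the end are the enol double bond and the cyanamide link. At the transition state the reacting atoms C4, N7, C5 and C8 form a ring of four atoms. The cyano carbon passes from N7 to C8 while N7 reaches for C5. How high is the barrier for that, and how does it read in each kind of energy?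

All barriers here stand at ωB97M-V/def2-TZVP on geometries from B3LYP-D3(BJ)/def2-SVP in the gas phase; each barrier is counted from the minimum at the reactant end of the path. The frequencies at B3LYP-D3(BJ)/def2-SVP give the zero-point and thermal terms; the temperature is 298.15 K. From electronic energy to free energy, the first reaction's barrier in kcal/mol reads 68.8, 67.6 (zero-point energy added), 66.6 (enthalpy), 69.9 (free energy, harmonic, 1 atm), 69.0 (free energy, low modes after Grimme, 1 M).

Now the second reaction. What goes in is `CC(=O)[N:9]1C[CH2:1]1`. This molecule already holds a three-membered ring, an aziridine, and the ring nitrogen carries an acetyl group. That nitrogen is N9. C1 is one of the two ring carbons, and H1 is one of the two hydrogens on C1. What comes out is `CC(=O)[NH+:9]1C[CH-:1]1`. H1 has moved over to N9. N9 now has four bonds, to the acetyl carbon, to both ring carbons and to the former H1, and it is drawn with a formal positive charge. C1 keeps one hydrogen and is drawn with a formal negative charge. In bond terms: N9-H1 forms and C1-H1 breaks. One bond forms and one breaks. The acetyl group is drawn the same on both sides, and the ring stays closed in the drawing. New at the end is the pair of formal charges on two neighbouring ring atoms. At the transition state the reacting atoms N9, C1 and H1 form a ring of three atoms. The hydrogen passes between two atoms that are directly joined to each other. How high is this barrier in the same five kinds of energy?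

For the second reaction, in kcal/mol: 69.4 in electronic energy, 66.1 with zero-point energy, 66.0 as an enthalpy, 66.6 as a free energy (harmonic, 1 atm), 66.3 as a free energy (low modes after Grimme, 1 M).

Put the two drawings next to each other. In both, something moves between a nitrogen and a carbon, and in both an aziridine appears. In the first reaction the aziridine is made and the traveller is a cyano group going from nitrogen to carbon. In the second reaction the aziridine is there from the start and the traveller is a hydrogen going from carbon to nitrogen. The first reaction ends in a product drawn with no formal charges, and the second reaction ends in one drawn with two. One molecule bears a hydroxyl group, the other an acetyl group. There is a good deal that sets them apart.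

As to what goes in, what comes out and what moves, one or more of the bonds that form or break in the second reaction end at a hydrogen atom, in the first reaction none does; both start from one molecule and end as one. What does the zero-point energy do to each barrier? Adding zero-point energy moves the second reaction's barrier by -3.3 kcal/mol and the first reaction's by -1.2 kcal/mol: the second reaction's step is the lower by 2.1 kcal/mol. And the step from enthalpy to free energy? Going from enthalpy to free energy (harmonic, 1 atm) moves the first reaction's barrier by +3.3 kcal/mol and the second reaction's by +0.6 kcal/mol: the first reaction's step is the higher by 2.7 kcal/mol. Where does each zero-point step stand among other computed reactions of its own kind? The first reaction's zero-point step, -1.2 kcal/mol, lies between the first and the last tenth of the 4,051 computed reactions from one molecule with no hydrogen among the atoms whose bonds form or break: median -1.8 kcal/mol, first and last tenth -3.3 kcal/mol and -0.8 kcal/mol. For its part, -3.3 kcal/mol is the second reaction's zero-point step; the 2,900 computed reactions from one molecule with a hydrogen among the atoms whose bonds form or break have a median of -3.7 kcal/mol, with the first tenth at -5.5 kcal/mol and the last at -2.6 kcal/mol: it lies between the two tenths. The fifth kind of energy comes with another standard state. Moving the standard state from 1 atm to 1 M leaves both free-energy barriers as they are: in each reaction one species goes in and one saddle point comes out. Where do the two barriers stand relative to each other at the start and at the end of the series? In the calculation, the two barriers, within 1.0 kcal/mol of each other in electronic energy, lie 2.7 kcal/mol apart in free energy (low modes after Grimme, 1 M), the first reaction's the higher. How often does the zero-point step go this way in pairs like this one? The zero-point step is the lower where a hydrogen is among the atoms whose bonds form or break, as in 81 of 100 pairs of this kind.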